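`[CH2:3]=[N+:6]=[N-:8].C[C:1](C=O)=[CH2:4]`

Notes to self, starting from the drawing alone. In the alkene, methacrolein, C1 carries two groups, a methyl group and an aldehyde group, and it is doubly bonded to C4. C4 is a methylene end with two hydrogens and no substituent. The aldehyde carbon sits directly on C1, which puts its oxygen two bonds away from that reacting atom. The other molecule is diazomethane: C3 is a methylene carbon with two hydrogens, doubly bonded to the central nitrogen N6, and N6 is doubly bonded to the terminal nitrogen N8. N6 carries the formal positive charge and N8 the formal negative one. The step runs `[CH2:3]=[N+:6]=[N-:8].C[C:1](C=O)=[CH2:4]>>C[C@@:1]1(C=O)[CH2:3][N:6]=[N:8][CH2:4]1`.

As drawn, from left to right, this step is a 1,3-dipolar cycloaddition of a diazo compound to an alkene.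

Now the account of the bonds. Two bonds form, and each of them joins one molecule to the other. One new bond is C3-C1: the diazo carbon goes onto the substituted alkene carbon, the one bearing the methyl and aldehyde groups. The other new bond is N8-C4: the terminal nitrogen goes onto the methylene end. Worth noting the pairing as drawn: the carbon end of the diazo unit meets the substituted carbon, and the nitrogen end meets the unsubstituted one. C3-N6 drops to a single bond. C1-C4 drops to a single bond. The link between N6 and N8 is drawn double in the reactant and double in the product. Nothing is marked as breaking, no atom leaves, and every atom of both reactants ends up in the one product.

The product is a single ring of five atoms, running C1, C3, N6, N8, C4 and back to C1. In it N6 and N8 carry no formal charge. C1 now has four carbon neighbours: the methyl carbon, the aldehyde carbon, C3 and C4. C3 and C4 are each ring methylene groups, bonded to C1 and to one nitrogen. The methyl and aldehyde groups stay as drawn on C1. At the saddle point the reacting atoms C1, C3, N6, N8 and C4 form a ring of five atoms, and the aldehyde's carbonyl group there is s-trans to the reacting C1-C4 double bond.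

At B3LYP-D3(BJ)/def2-SVP in the gas phase: electronic energies, counted from the complex of the two partners; a bond's progress is the share made of its change in Wiberg bond order between the path's two ends. This step's barrier is 16.1 kcal/mol and its reaction energy -24.4 kcal/mol. At the saddle point C3-C1 measures 2.27 Å (bond order 0.32) and N8-C4 measures 2.15 Å (bond order 0.38). There the two forming bonds have come 35% of their way on the mean; in its class, 657 steps computed alike, the median is 34% and eight of ten lie between 27% and 39%: this step lies inside that span. These steps split at their median reaction energy, -23.3 kcal/mol: the more downhill half has its saddle points at a median of 32%, the other half at 37%: in this class the bonds have come less far at the saddle points of the more downhill steps; this step is of the more downhill half. Beside two other classes computed alike, from the most downhill on, each with its median reaction energy and the median of how far the bonds have come at its saddle points: 166 steps of the kind a 1,3-dipolar cycloaddition of a nitrile ylide to an alkene: -61.9 kcal/mol, 23%; this step's own class, 657 steps: -23.3 kcal/mol, 34%; 34 steps of the kind a Nazarov cyclisation: -2.8 kcal/mol, 45%. On a next step of this step's class allow for 7 points to either side of the class's median: eight of ten or more of its steps lie within that; less far the more downhill that next step is. For steps of this kind the more reliable ωB97M-V/def2-TZVP puts the reaction energy about 8 kcal/mol lower than B3LYP-D3(BJ)/def2-SVP does, which would make it about -32 kcal/mol for this step. At ωB97M-V/def2-TZVP the median reaction energy for this step's class would be about -31 kcal/mol in place of -23.3 kcal/mol. At ωB97M-V/def2-TZVP the median reaction energy for the 1,3-dipolar cycloaddition of a nitrile ylide to an alkene would be about -70 kcal/mol in place of -61.9 kcal/mol.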